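Let's start with what the forecaster could see, and what it could not: the structures, the bonds that change, the level and the medium were open to it, and no number of the calculation was. You get the same drawing, so look at it with me: `[CH:2]#[N+:4][NH-:7].Fc1ccccc1C[C:6]#[CH:5]>>Fc1ccccc1C[c:6]1[cH:2][n:4][nH:7][cH:5]1`. 

The step drawn here, read from left to right, is a 1,3-dipolar cycloaddition of a nitrile imine to an alkyne. Partner A is `[CH:2]#[N+:4][NH-:7]`, which bears C2, N4 and N7, and partner B is `[CH:5]#[C:6]Cc1ccccc1F`, which bears C5 and C6.

Follow the atoms. In partner A, C2 carries one hydrogen and is triply bonded to N4, which bears the positive formal charge. N4 is joined to N7, which carries a hydrogen and bears the negative formal charge. In partner B, C5 is the terminal alkyne carbon with its hydrogen, and C6 carries the fluorobenzyl group. Which bonds must form? C2-C6 and N7-C5. The product holds a five-membered ring, with the fluorobenzyl group on C6 and a hydrogen on N7. The drawing itself gives you no energy and no distance, so everything from here on had to be reasoned toward.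

How high should the climb be? The forecaster judged the orientation drawn to be the less favoured of the two. It reasoned that the contact between C2 and the substituted carbon C6 would push the barrier up as well. It concluded that both effects would place the barrier toward the upper end of the range it expected.

And what about the two new contacts at the saddle point? The forecaster expected C2-C6 to be the longer contact because C6 carries the substituent. N7-C5 should be the shorter one, since the unsubstituted carbon C5 would engage the nitrogen end more readily. The forecaster reasoned that both distances would stay well above their final bond lengths, and that the strongly exothermic ring closure would place the transition state early.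

Now open the calculation. It locates a saddle point with a single imaginary frequency of 421i cm-1. The optimised structure has a C2-C6 distance of 2.32 Å at the transition state. The forecast of 2.25 Å for C2-C6 was 0.07 Å too short, which counts as a hit. The other contact shows an N7-C5 distance of 2.38 Å. The forecast of 2.15 Å for N7-C5 was 0.23 Å too short. The guess that C2-C6 would be the longer contact did not hold: it is slightly shorter than N7-C5. For scale, the path ends with a C2-C6 distance of 1.42 Å at the product end of the path and an N7-C5 distance of 1.36 Å. What does the motion across the saddle point look like? C2-C6 makes up 65% of the stretching of the two forming bonds in the imaginary mode, and N7-C5 makes up 35% of the stretching of the two forming bonds in the imaginary mode.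

So how high is the climb? Before you read any energy, fix the convention: the setting, unless another is named: electronic energy, ωB97M-V/def2-TZVP//B3LYP-D3(BJ)/def2-SVP, the gas phase, with a barrier measured from the complex of the two partners. Here are the values from several methods, with the reference method at the end of the list: on the geometries optimised at B3LYP-D3(BJ)/def2-SVP, the saddle point's and those of the minima on both sides, the barrier in electronic energy above the complex of the two partners in the gas phase comes to 10.9 kcal/mol at B3LYP-D3(BJ)/def2-SVP, 11.9 kcal/mol at B3LYP-D3(BJ)/def2-TZVP, 12.2 kcal/mol at M06-2X/6-31G(d), 13.4 kcal/mol at ωB97X-D/6-311+G(d,p) and 12.9 kcal/mol at ωB97M-V/def2-TZVP. The blind forecast of 17.0 kcal/mol for the barrier in electronic energy above the complex of the two partners at ωB97M-V/def2-TZVP//B3LYP-D3(BJ)/def2-SVP in the gas phase was 4.1 kcal/mol too high.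

What about the far end of the path? The step closes with a reaction energy of -106.0 kcal/mol at ωB97M-V/def2-TZVP//B3LYP-D3(BJ)/def2-SVP in the gas phase, in electronic energy, between the minima at the two ends of the path.

Next, the frontier orbitals of the two partners. Partner A brings the HOMO of partner A at -6.5 eV at B3LYP-D3(BJ)/def2-SVP and the LUMO of partner A at -0.7 eV at B3LYP-D3(BJ)/def2-SVP. Partner B brings the HOMO of partner B at -6.8 eV at B3LYP-D3(BJ)/def2-SVP and the LUMO of partner B at -0.5 eV at B3LYP-D3(BJ)/def2-SVP. Pair them across the two partners, and the gap from the HOMO of partner A to the LUMO of partner B at B3LYP-D3(BJ)/def2-SVP, 6.0 eV, and the gap from the HOMO of partner B to the LUMO of partner A at B3LYP-D3(BJ)/def2-SVP, 6.1 eV, are about the same.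

What does a surrounding medium do to the climb? The barrier, counted from the complex of the two partners, rises by 1.2 kcal/mol on the way from the gas phase into the SMD (solvation model based on density) continuum model of acetonitrile, at B3LYP-D3(BJ)/def2-SVP, in electronic energy. For the second medium, the barrier, counted from the complex of the two partners, moves by 0.4 kcal/mol on the way from the gas phase into the SMD (solvation model based on density) continuum model of toluene, at B3LYP-D3(BJ)/def2-SVP, in electronic energy: the two values count as about the same.

One question remains: how far along the path does the saddle point stand? You need one definition for that: by bond order is meant the Wiberg bond order in the IAO basis, by charge the IAO charge, at B3LYP-D3(BJ)/def2-SVP. The two new bonds appear with C2-C6 with a bond order of 0.24 at the transition state and N7-C5 with a bond order of 0.22. The bonds already present in the partners come in with N4-N7 with a bond order of 1.49, C2-N4 with a bond order of 2.13 and C6-C5 with a bond order of 2.62. Put on a scale from reactant to product, C2-C6 has covered 18% of the way to its product bond order, and N7-C5 has covered 17% of the way to its product bond order. The two forming bonds have made 17% of their change in bond order on average. Along the path the bonds change in one stage. The blind forecast that the transition state would be early holds: the transition state is early.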